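The forecaster thought first of the five-membered ring in `Clc1ccccc1[C:8]1=[CH:6][C:5](=[O:1])[C:3](=[O:4])[O:9]1>>Clc1ccccc1[C:8]([CH:6]=[C:5]=[O:1])=[O:9].[C-:3]#[O+:4]`. The step drawn here, read from left to right, is a loss of carbon monoxide from a furan-2,3-dione to an alpha-oxoketene.

Notes for later, structures first. The reactant is `Clc1ccccc1[C:8]1=[CH:6][C:5](=[O:1])[C:3](=[O:4])[O:9]1`, and its ring runs through O9, C3, C5, C6 and C8. C3 carries O4 as a carbonyl oxygen and C5 carries O1 the same way, so the two carbonyl carbons sit next to each other. C8 bears the ortho-chlorophenyl group and is double-bonded to C6, and C6 carries the one hydrogen of the ring. O9 closes the ring between C3 and C8. Two bonds break, O9-C3 and C3-C5, and both belong to C3. That atom leaves with O4 as `[C-]#[O+]`. What remains is the open chain `Clc1ccccc1[C:8]([CH:6]=[C:5]=[O:1])=[O:9]`. In that chain O9-C8 rises to a double bond, C6-C8 drops to a single bond and C5-C6 rises to a double bond, while in the departing carbon monoxide C3-O4 rises to a triple bond. C5 ends as the ketene carbon with O1 on it, and O9 ends as the ketone oxygen on C8. The chlorophenyl group stays attached to C8 on both sides.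

The forecaster pictured both ring bonds to C3 breaking in one uneven motion. It reasoned that the ring would already hold the electron flow the fragmentation needs. The forecaster expected the lone pairs on O9 to push into the ring as O9-C3 loosened. It expected the C6-C8 double bond to shift toward C5-C6 as C3-C5 stretched. The forecaster argued that this flow would keep the barrier well below what plain homolytic cleavage of a carbon-carbon bond would demand. It reasoned that the carbon-carbon bond would be further along than the carbon-oxygen bond at the transition state, because the link between the two adjacent carbonyls should be the weaker. The forecaster thought carbon monoxide would be expelled mainly along that axis. It guessed that O9 would keep partial bonding to C3 for longer. The forecaster expected C3-C5 to be the longer of the two at the transition state. The forecaster expected the reaction to cost a moderate amount of energy, and it concluded that the transition state would be central.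

Now the calculation. By bond order is meant the Wiberg bond order in the IAO basis, by charge the IAO charge, at B3LYP-D3(BJ)/def2-SVP. What do the two bonds on C3 look like at the start? The reactant ring has O9-C3 at 1.39 Å at the reactant end of the path and C3-C5 at 1.55 Å. And at the saddle point? The optimised structure has O9-C3 at 2.07 Å at the transition state. The forecast of 1.80 Å for O9-C3 was 0.27 Å too short. The other bond comes in with C3-C5 at 2.06 Å. The forecast of 2.10 Å for C3-C5 was 0.04 Å too long, which counts as a hit.

What do those two stretched bonds still hold in electron terms? The bond order of C3-C5 at the transition state, 0.37, is larger than that of O9-C3, 0.25. In the remaining chain the same geometry has an O9-C8 bond order of 1.55 at the transition state, a C6-C8 bond order of 1.22 and a C5-C6 bond order of 1.43. The two carbonyl groups carry an O1-C5 bond order of 1.95 and a C3-O4 bond order of 2.39.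

Charge on the three ring atoms at the breaking bonds comes next. The ring oxygen starts with a charge of -0.32 e on O9 at the reactant end of the path and arrives at a charge of -0.42 e on O9 at the transition state. The departing carbon goes from a charge of 0.47 e on C3 at the reactant end of the path to a charge of 0.28 e on C3 at the transition state. The future ketene carbon has a charge of 0.29 e on C5 at the reactant end of the path and then a charge of 0.42 e on C5 at the transition state.

Now the progress of the two bonds: O9-C3 has covered 75% of the way to its product bond order, and C3-C5 has covered 58% of the way to its product bond order. The forecast that C3-C5 would be further along, with O9 keeping partial bonding to C3 for longer, does not hold. On average the two breaking bonds stand at 67% of their change in bond order. The blind forecast that the transition state would be central does not hold: this is a late transition state.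

That leaves the energies. Unless something else is named, an energy here is an electronic energy at ωB97M-V/def2-TZVP on geometries from B3LYP-D3(BJ)/def2-SVP in the gas phase, and a barrier is counted from the reactant at its lowest located minimum. The step as drawn carries a 14.0 kcal/mol reaction energy in electronic energy between the separate, relaxed molecules of the two sides at ωB97M-V/def2-TZVP//B3LYP-D3(BJ)/def2-SVP in the gas phase. How high is the climb to the saddle point? The calculation gives a barrier in electronic energy above the reactant at its lowest located minimum at ωB97M-V/def2-TZVP//B3LYP-D3(BJ)/def2-SVP in the gas phase that comes to 28.3 kcal/mol. The blind forecast of 30.0 kcal/mol for the barrier in electronic energy above the reactant at its lowest located minimum at ωB97M-V/def2-TZVP//B3LYP-D3(BJ)/def2-SVP in the gas phase was 1.7 kcal/mol too high, which counts as a hit.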